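The oxazol-2-yl member: `CO[C:9]1=[C:7](c2ncco2)[CH2:5][C:1](=O)[O:6][CH2:2]1>>CO[C:9]([C:7](c1ncco1)=[CH2:5])=[CH2:2].O=[C:1]=[O:6]`. The trimethylsiloxy member: `CO[C:9]1=[C:7](O[Si](C)(C)C)[CH2:5][C:1](=O)[O:6][CH2:2]1>>CO[C:9]([C:7](O[Si](C)(C)C)=[CH2:5])=[CH2:2].O=[C:1]=[O:6]`. The two reactions drawn here belong to one class: read from left to right, each is a retro-hetero-Diels-Alder loss of carbon dioxide from a 3,6-dihydro-2-pyranone to a diene.

Same in both: the reactant is a six-membered ring holding one ring oxygen, a carbonyl carbon bonded to that oxygen, and one carbon-carbon double bond. Going round the ring: C9, C7, C5, C1, O6, C2, and back to C9. C9 carries a methoxy group and is double-bonded to C7; C5 and C2 are the two ring methylene carbons; C1 is the carbonyl carbon. In both members C1-C5 and C2-O6 break, and no new link forms between unbonded atoms. C5-C7 rises to a double bond, C2-C9 rises to a double bond, C7-C9 drops to a single bond, and O6-C1 rises to a double bond. The changed group sits on C7: the oxazol-2-yl member has an oxazole ring there, joined through the carbon between its nitrogen and oxygen, and the trimethylsiloxy member has an oxygen carrying a silicon with three methyl groups. C7 keeps its three neighbours and is bonded directly to C5, one end of the breaking C1-C5 bond. Each member gives carbon dioxide, made of C1, O6 and the carbonyl oxygen, plus a diene running C5, C7, C9, C2, with the methoxy group on C9 and the member's own group on C7.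

The zero of both barriers is the reactant at its lowest located minimum; the energies at both levels rest on the geometries optimised at B3LYP-D3(BJ)/def2-SVP; the kind of energy and the medium stay the same throughout: electronic energy, in the gas phase; at 1.0 kcal/mol or less a gap counts as too close to call. The oxazol-2-yl member comes to a barrier of 42.0 kcal/mol at B3LYP-D3(BJ)/def2-SVP, the trimethylsiloxy member to one of 30.8 kcal/mol; the gap is 11.2 kcal/mol, and the lower barrier is the trimethylsiloxy member's. The barriers at ωB97M-V/def2-TZVP are 48.7 kcal/mol for the oxazol-2-yl member and 36.6 kcal/mol for the trimethylsiloxy member; the trimethylsiloxy member's is the lower by 12.1 kcal/mol. The change from B3LYP-D3(BJ)/def2-SVP to ωB97M-V/def2-TZVP moves the oxazol-2-yl member's barrier by +6.7 kcal/mol and the trimethylsiloxy member's by +5.8 kcal/mol; taken as the trimethylsiloxy member's barrier less the oxazol-2-yl member's, the gap is -11.2 kcal/mol at B3LYP-D3(BJ)/def2-SVP and -12.1 kcal/mol at ωB97M-V/def2-TZVP, a move of 0.9 kcal/mol. For the 387 pairs counted in this class, which 306 reactions make up, the sizes of the moves have these medians: 5.7 kcal/mol for a barrier, 0.6 kcal/mol for a gap; for eight of ten gaps the move is 1.3 kcal/mol or less; where the gap is called at B3LYP-D3(BJ)/def2-SVP, in 267 pairs, the order holds at ωB97M-V/def2-TZVP in 226, turns in none and is too close to call in 41; this pair is one of those counted. If a further pair of this class is in question, the gap at ωB97M-V/def2-TZVP is usually found within 1.3 kcal/mol of the gap at B3LYP-D3(BJ)/def2-SVP; against a gap's 0.6 kcal/mol, a barrier's own median move is 5.7 kcal/mol: twice as much or more; what is counted is how the change of level carries through a pair, not the error of either level. Here the gap moves by 0.9 kcal/mol and so lies within the 1.3 kcal/mol that eight of ten keep; the trimethylsiloxy member has the lower barrier at B3LYP-D3(BJ)/def2-SVP and at ωB97M-V/def2-TZVP alike: the order holds.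

How often such an estimate holds was counted on some computed cases of the class; for further cases it may hold less often.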